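How high is the barrier of this step, and is it one number or several?

Let us begin with the structures: `C[C:1]1=[C:8](c2ccccn2)[CH2:4]C[CH2:6]1>>C[C:1]1=[CH:6]C[CH:4]=[C:8]1c1ccccn1.[H][H]`. The reactant has a five-membered ring with a double bond between C1 and C8. C1 bears a methyl group and C8 bears a pyridyl ring. C4 stands next to C8 and holds H4, while C6 stands next to C1 and holds H6. The bonds C4-H4 and C6-H6 break, and H4-H6 forms. C4-C8 and C1-C6 each rise to a double bond, and C8-C1 drops to a single bond.

The step drawn here, read from left to right, is a loss of dihydrogen from a five-membered ring (a 1,4-elimination across the ring).

The forecaster reasoned that two strong carbon-hydrogen bonds would have to be substantially broken while the hydrogen-hydrogen bond was still forming. It thought the ring would have to flatten to align both bonds at an added cost. The forecaster judged that the methyl and pyridyl groups should help the transition state only slightly. The forecaster reasoned that losing two carbon-hydrogen bonds and gaining one hydrogen-hydrogen bond plus one carbon-carbon pi bond would be strongly uphill. It expected conjugation of the new diene with the pyridyl ring to offset part of that cost.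

Before any number, we fix a convention: the setting, unless another is named: electronic energy, ωB97M-V/def2-TZVP//B3LYP-D3(BJ)/def2-SVP, the gas phase, with a barrier measured from the reactant at its lowest located minimum. For the climb itself, the calculation arrives at a barrier of 64.6 kcal/mol at ωB97M-V/def2-TZVP//B3LYP-D3(BJ)/def2-SVP in the gas phase, in electronic energy, above the reactant at its lowest located minimum. The blind forecast of 62.0 kcal/mol for the barrier in electronic energy above the reactant at its lowest located minimum at ωB97M-V/def2-TZVP//B3LYP-D3(BJ)/def2-SVP in the gas phase lies 2.6 kcal/mol under the calculated value.

So that is one number, and now we change the kind of energy. Zero-point energy is the vibrational energy that every molecule retains even in its lowest state. With this term, the step shows a barrier of 59.5 kcal/mol at ωB97M-V/def2-TZVP//B3LYP-D3(BJ)/def2-SVP in the gas phase, in electronic energy with zero-point energy, above the reactant at its lowest located minimum. Enthalpy comes next, with a barrier of 59.1 kcal/mol at ωB97M-V/def2-TZVP//B3LYP-D3(BJ)/def2-SVP in the gas phase, in enthalpy, above the reactant at its lowest located minimum. Free energy brings a barrier of 60.0 kcal/mol at ωB97M-V/def2-TZVP//B3LYP-D3(BJ)/def2-SVP in the gas phase, in free energy (harmonic, 1 atm), above the reactant at its lowest located minimum. The treatment of the soft vibrations then gives a barrier of 59.9 kcal/mol at ωB97M-V/def2-TZVP//B3LYP-D3(BJ)/def2-SVP in the gas phase, in free energy (low modes after Grimme, 1 atm), above the reactant at its lowest located minimum.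

Now keep the geometries and change the method. On the geometries optimised at B3LYP-D3(BJ)/def2-SVP, the saddle point's and those of the minima on both sides, the barrier in electronic energy above the reactant at its lowest located minimum in the gas phase comes to 61.3 kcal/mol at B3LYP-D3(BJ)/def2-SVP, 61.4 kcal/mol at B3LYP-D3(BJ)/def2-TZVP, 65.6 kcal/mol at M06-2X/def2-TZVP, 61.4 kcal/mol at PBE0-D3(BJ)/def2-TZVP and 64.6 kcal/mol at ωB97M-V/def2-TZVP. Measured against the level of the geometry, going from B3LYP-D3(BJ)/def2-SVP to M06-2X/def2-TZVP//B3LYP-D3(BJ)/def2-SVP, in electronic energy in the gas phase, raises the barrier, counted from the reactant at its lowest located minimum, by 4.3 kcal/mol.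

A continuum solvent comes last: going from the gas phase to the SMD (solvation model based on density) continuum model of acetonitrile at B3LYP-D3(BJ)/def2-SVP, in electronic energy, moves the barrier, counted from the reactant at its lowest located minimum, by 0.4 kcal/mol: the two values count as about the same.

That leaves the question of where the step leads. The path ends with a reaction energy of 31.6 kcal/mol at ωB97M-V/def2-TZVP//B3LYP-D3(BJ)/def2-SVP in the gas phase, in electronic energy, between the minima at the two ends of the path. The calculation also holds a reaction energy of 32.8 kcal/mol at ωB97M-V/def2-TZVP//B3LYP-D3(BJ)/def2-SVP in the gas phase, in electronic energy, between the separate, relaxed molecules of the two sides. The blind forecast of 29.0 kcal/mol for the reaction energy in electronic energy between the separate, relaxed molecules of the two sides at ωB97M-V/def2-TZVP//B3LYP-D3(BJ)/def2-SVP in the gas phase lies 3.8 kcal/mol under the calculated value.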